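The forecaster reasoned that the carbonyl group of the aldehyde would act as a two-atom partner toward the four-carbon diene in `Br[C:1]([CH:4]=[CH2:3])=[CH2:9].CCOC(=O)C[CH:5]=[O:7]>>CCOC(=O)C[C@@H:5]1[CH2:3][CH:4]=[C:1](Br)[CH2:9][O:7]1`. The step drawn here, read from left to right, is a hetero-Diels-Alder reaction of a diene with a heterodienophile. Here partner A is `[CH2:3]=[CH:4][C:1](=[CH2:9])Br`, which bears C1, C3, C4 and C9, and partner B is `CCOC(=O)C[CH:5]=[O:7]`, which bears C5 and O7.

Before any number, what can be known for certain from the drawing alone? C3 bonds to C5 and C9 bonds to O7, and a six-membered ring containing O7 closes. C4-C1 rises to a double bond. C3-C4 drops to a single bond, C1-C9 drops to a single bond and C5-O7 drops to a single bond. The bromine stays on C1, and the ester group sits one carbon away from C5.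

What would such a step cost? The forecaster reasoned that a carbonyl with no catalyst or acid should be intrinsically harder than an all-carbon partner. The ester group should help a little by making C5 more electrophilic. The bromine on C1 should barely change the reactivity. The forecaster argued that bringing two molecules together would also cost entropy. The free energy barrier should carry that cost as well.

And the geometry of the transition state? The forecaster expected C3-C5 to be tight at that point and C9-O7 to remain long. The forecaster concluded that one developed bond and one weakly begun bond should average to a central transition state.

What has to be settled next is whether a single saddle point connects the two sides. The path runs in one stage, and the saddle point has a single imaginary frequency of 574i cm-1. There the reacting atoms form a ring of six atoms in the endo arrangement. Turning to the motion along that mode, of the stretching of the two forming bonds in the imaginary mode, C3-C5 makes up 61%.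

How far apart do the reacting atoms stand at that point? For the carbon-carbon contact the optimised structure has C3-C5 at 2.04 Å at the transition state. The forecast of 2.05 Å for C3-C5 proved 0.01 Å too long, which counts as a hit. The carbon-oxygen contact comes out as C9-O7 at 2.00 Å. The forecast of 2.40 Å for C9-O7 proved 0.40 Å too long. Where do the two contacts end up? The finished ring has C3-C5 at 1.53 Å at the product end of the path and C9-O7 at 1.41 Å.

A distance alone says little about bonding, so a second measure is needed. Charges are IAO charges and bond orders are Wiberg bond orders in the IAO basis, at B3LYP-D3(BJ)/def2-SVP. The forming bonds show a bond order of 0.47 for C3-C5 at the transition state and a bond order of 0.39 for C9-O7. Next come the other bonds of the reacting ring: a bond order of 1.40 for C3-C4, a bond order of 1.44 for C1-C9 and a bond order of 1.41 for C4-C1. The carbon-oxygen bond of the aldehyde has a bond order of 1.43 for C5-O7. Counted as progress, C3-C5 stands at 47% of its change in bond order, and C9-O7 stands at 39% of its change in bond order. The two forming bonds have made 43% of their change in bond order on average. Now the overall look of the transition state. The blind forecast that the transition state would be central holds: this is a central transition state.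

Energies remain, and each one needs its convention stated. Unless the sentence names something else, read every energy as free energy (low modes after Grimme, 1 M) at ωB97M-V/def2-TZVP on geometries from B3LYP-D3(BJ)/def2-SVP in the gas phase and every barrier as measured from the separated molecules. Which frontier levels do the two molecules bring? Partner A brings the HOMO of partner A at -6.8 eV at B3LYP-D3(BJ)/def2-SVP and the LUMO of partner A at -1.3 eV at B3LYP-D3(BJ)/def2-SVP. Partner B brings the HOMO of partner B at -7.2 eV at B3LYP-D3(BJ)/def2-SVP and the LUMO of partner B at -1.0 eV at B3LYP-D3(BJ)/def2-SVP. Which pairing of these orbitals stands closest? The gap from the HOMO of partner A to the LUMO of partner B at B3LYP-D3(BJ)/def2-SVP, 5.8 eV, and the gap from the HOMO of partner B to the LUMO of partner A at B3LYP-D3(BJ)/def2-SVP, 5.9 eV, are about the same.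

How do the two ends of the step compare? The calculation separates them by a reaction energy of -12.4 kcal/mol at ωB97M-V/def2-TZVP//B3LYP-D3(BJ)/def2-SVP in the gas phase, in free energy (low modes after Grimme, 1 M), between the separate, relaxed molecules of the two sides. One question is left, and it is the climb itself. The computed step has a barrier of 38.9 kcal/mol at ωB97M-V/def2-TZVP//B3LYP-D3(BJ)/def2-SVP in the gas phase, in free energy (low modes after Grimme, 1 M), above the separated molecules. The blind forecast of 36.0 kcal/mol for the barrier in free energy (low modes after Grimme, 1 M) above the separated molecules at ωB97M-V/def2-TZVP//B3LYP-D3(BJ)/def2-SVP in the gas phase proved 2.9 kcal/mol too low.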